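`C[C@@H:6](c1ncco1)[OH:5].CC(C)[CH:4]=[O:1]>>C[C:6](c1ncco1)=[O:5].CC(C)[CH2:4][OH:1]`

`C[C@H:6](c1ccoc1)[OH:5].CC(C)[CH:4]=[O:1]>>C[C:6](c1ccoc1)=[O:5].CC(C)[CH2:4][OH:1]`

The pair shown is made of two reactions of a single class: from left to right as drawn, an uncatalysed transfer of two hydrogens from an alcohol to a carbonyl group each time.

Both reactions have the same aldehyde, `CC(C)[CH:4]=[O:1]`, on the left-hand side and the same alcohol, `CC(C)[CH2:4][OH:1]`, on the right-hand side. The other molecule on the left is a secondary alcohol: the oxazol-2-yl member starts from `C[C@H:6]([OH:5])c1ncco1`, the 3-furyl member from `C[C@@H:6]([OH:5])c1ccoc1`. On the right, each member has the ketone made from that alcohol: `C[C:6](=[O:5])c1ncco1` for the oxazol-2-yl member and `C[C:6](=[O:5])c1ccoc1` for the 3-furyl member. In both members, two bonds are new on the right-hand side, H6-C4 and H5-O1, and two bonds of the left-hand side are gone, H6-C6 and O5-H5. C6-O5 rises to a double bond, and C4-O1 drops to a single bond.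

The one group changed is the ring on C6. In the oxazol-2-yl member it is a five-membered ring holding one oxygen and one nitrogen, bound to C6 through the ring carbon between those two atoms. In the 3-furyl member it is a five-membered ring holding one oxygen, bound to C6 through a ring carbon with no bond to that oxygen. On each side of the reaction the ring sits directly on C6, an atom whose bonds change, and two bonds from O5. C4 and O1 belong to the other molecule on both sides, and that molecule carries no ring.

Lower means more negative or less positive, and a lower member is named only where the two differ by more than 1.0 kcal/mol; the reaction energies compared are electronic ones, from the single level B3LYP-D3(BJ)/def2-SVP; both reaction energies are defined alike: the difference between the separate, relaxed molecules of the two sides, with the left-hand side subtracted; in the solvent model no structure is relaxed again: reactants and products stand as optimised in the gas phase.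

In the gas phase the oxazol-2-yl member shows a reaction energy of -2.0 kcal/mol, the 3-furyl member one of -6.8 kcal/mol; the 3-furyl member's reaction energy is the lower of the two, by 4.8 kcal/mol.

The oxazol-2-yl member's reaction energy in a conductor-like polarizable continuum model of acetonitrile amounts to -3.5 kcal/mol, the 3-furyl member's to -7.5 kcal/mol; the difference comes to 4.0 kcal/mol, and the lower value belongs to the 3-furyl member.

The difference, the 3-furyl member's reaction energy less the oxazol-2-yl member's, is what a formal exchange would cost or give: the 3-furyl member's reaction forwards together with the oxazol-2-yl member's backwards.

On going from the gas phase to the conductor-like model of acetonitrile the reaction energy of the oxazol-2-yl member shifts by -1.5 kcal/mol, the one of the 3-furyl member by -0.7 kcal/mol; the difference was -4.8 kcal/mol and becomes -4.0 kcal/mol: a change of 0.8 kcal/mol.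

From 215 reactions of this class 242 pairs were formed and counted: by size, reaction energies shift by 0.8 kcal/mol in the median and differences change by 0.5 kcal/mol; eight in ten differences change by no more than 1.1 kcal/mol; of 153 pairs with a lower member in the gas phase, that member is still the lower in the conductor-like model of acetonitrile in 143, the other one in none, and the call is too close in 10; this pair was itself counted.

In the case of one more pair from this class, carry the difference in the gas phase over unchanged; eight times out of ten the difference in the conductor-like model of acetonitrile lies within 1.1 kcal/mol of that; of the 153 ranked pairs the ranking survives in 143; single reaction energies are shifted more, but less than twice as much: 0.8 kcal/mol against 0.5 kcal/mol in the median; the accuracy of the continuum model is not what these counts test.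

Held against that rule, this pair's difference changes by 0.8 kcal/mol, within the rule's 1.1 kcal/mol; the 3-furyl member stays the lower member, in the gas phase and in the conductor-like model of acetonitrile.

How often such an estimate holds was counted on some computed cases of the class; for further cases it may hold less often.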